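Let us put the step on the board and read it from left to right: `C/[N:7]=[CH:1]/[C:8](C(F)(F)F)=[CH:6]\[O:9][C:5](C)=O>>C[N:7](/[CH:1]=[C:8](/C(F)(F)F)[CH:6]=[O:9])[C:5](C)=O`. The forecaster pictured the lone pair of the imine nitrogen N7 reaching for the ester carbonyl carbon C5 and O9 letting go in the same motion.

We should read the drawing with care before we follow that thought. On the left, N7 bears a methyl group and is double-bonded to C1. C1 is joined to C8, which carries the trifluoromethyl group and is double-bonded to C6. C6 is joined to O9, and O9 holds the acetyl group through its carbonyl carbon C5. On the right, C5 is bonded to N7, and C6 with O9 makes up an aldehyde. As drawn, from left to right, this step is a 1,5-shift of an acyl group from oxygen to nitrogen. Reading the two sides against each other, we see that N7-C5 forms and O9-C5 breaks. C1-C8 rises to a double bond, and so does C6-O9. N7-C1 drops to a single bond, and so does C8-C6.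

What would that motion cost? The forecaster judged the imine nitrogen to be a reluctant nucleophile. The trifluoromethyl group on C8 was thought to pull electron density out of the chain and to make N7 less willing to attack. Both effects should raise the barrier. On the other side O9 should depart willingly, and the forecaster reasoned that the emerging conjugated aldehyde would be a good sink for negative charge. The forecaster judged the barrier from these opposing effects.

What would the saddle point look like? The forecaster pictured C5 passing through a roughly tetrahedral arrangement with both partial bonds present. It reasoned that the cyclic arrangement of N7, C1, C8, C6, O9 and C5 would let both partial bonds be fairly long and similar. The nitrogen attack should be the harder part, and the oxygen should be a willing leaving group. The forecaster concluded that N7-C5 should be slightly shorter than O9-C5. That balance would put the transition state midway between reactant and product, neither early nor late.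

Now we leave the board and turn to the calculation, one item at a time. How high is the pass? Barriers are counted from the reactant at its lowest located minimum; unless something else is named they are given in electronic energy, in the gas phase, at ωB97M-V/def2-TZVP//B3LYP-D3(BJ)/def2-SVP. The balance of the two sides comes out as a -7.8 kcal/mol reaction energy in electronic energy between the separate, relaxed molecules of the two sides at ωB97M-V/def2-TZVP//B3LYP-D3(BJ)/def2-SVP in the gas phase. The climb to the saddle point is a barrier in electronic energy above the reactant at its lowest located minimum at ωB97M-V/def2-TZVP//B3LYP-D3(BJ)/def2-SVP in the gas phase that comes to 11.1 kcal/mol. The blind forecast of 27.0 kcal/mol for the barrier in electronic energy above the reactant at its lowest located minimum at ωB97M-V/def2-TZVP//B3LYP-D3(BJ)/def2-SVP in the gas phase came out 15.9 kcal/mol too high.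

Now the saddle point itself. It carries a single imaginary frequency of 332i cm-1. Of the stretching of the two forming and breaking bonds in the imaginary mode, N7-C5 makes up 72%, and of the stretching of the two forming and breaking bonds in the imaginary mode, O9-C5 makes up 28%.

We take the nitrogen side of the geometry next. Beside an N7-C5 distance of 1.43 Å at the product end of the path, the optimised structure has an N7-C5 distance of 1.87 Å at the transition state. The forecast of 1.72 Å for N7-C5 came out 0.15 Å too short, which counts as a hit. On the oxygen side, we have an O9-C5 distance of 1.39 Å at the reactant end of the path and then an O9-C5 distance of 1.60 Å at the transition state. The forecast of 1.80 Å for O9-C5 came out 0.20 Å too long. The guess that N7-C5 would be slightly shorter than O9-C5 does not hold: at the transition state N7-C5 is the longer bond.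

How far have the bonds come? The bond orders are of Wiberg's kind, in the IAO basis and the charges are IAO charges, at B3LYP-D3(BJ)/def2-SVP. At the saddle point we find N7-C5 with a bond order of 0.44 at the transition state and O9-C5 with a bond order of 0.63. Along the backbone we read C1-C8 with a bond order of 1.19 and C8-C6 with a bond order of 1.49. The two outer bonds of the backbone stand at N7-C1 with a bond order of 1.69 and C6-O9 with a bond order of 1.31. At nitrogen we have N7 with a charge of -0.26 e at the reactant end of the path, then N7 with a charge of -0.17 e at the transition state. At the carbonyl carbon the pair is C5 with a charge of 0.54 e at the reactant end of the path and C5 with a charge of 0.51 e at the transition state. At oxygen we read O9 with a charge of -0.32 e at the reactant end of the path and O9 with a charge of -0.35 e at the transition state. N7-C5 has made 42% of its change in bond order, and O9-C5 has made 34% of its change in bond order. The two forming and breaking bonds have made 38% of their change in bond order on average. The blind forecast that the transition state would be central does not hold: the transition state is early.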